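`C[C@@:5](N)([CH:4]=O)[NH:9][CH:3]=O`

Notes to self, reading the drawing: C5 is a stereocentre with four different groups on it, namely a methyl group, an amino group, the formyl carbon C4 and N9, and N9 bears one hydrogen and a second formyl group, whose carbon is C3. The reaction as drawn: `C[C@@:5](N)([CH:4]=O)[NH:9][CH:3]=O>>[H]/[N:9]=[C:5](/C)N.O=[CH:3][CH:4]=O`. The class of this step gathers steps that start from one molecule, drawn from two public data sets and recomputed at one level, in each of which, as here, a carbon-carbon bond forms, a carbon-carbon bond breaks, a carbon-nitrogen bond breaks and a carbon-nitrogen single bond becomes a double bond. The sorting looks at the changing bonds and at which of them share an atom, at nothing beyond in the molecule; the members hold up to 10 non-hydrogen atoms.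

The reactant is a single molecule, an amide on the N9 side and an aldehyde on the C4 side. Its two formyl carbons are three bonds apart, along the chain C3, N9, C5, C4. The new bond joins exactly these two ends: C4-C3 forms. C5-C4 breaks, and the aldehyde group leaves C5. N9-C3 breaks, and the formyl group leaves N9. C5-N9 rises to a double bond. At the saddle point the reacting atoms C3, C4, C5 and N9 form a ring of four atoms.

One molecule gives two. The amidine carries the new C5-N9 double bond: C5 now bears the methyl group, the amino group and N9, and the stereocentre is gone. Glyoxal carries the new C4-C3 bond, which links two formyl groups directly, each carbon now bearing its hydrogen, its oxygen and the other carbon.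

Measured from the minimum at the reactant end of the path, the two barriers share one level, B3LYP-D3(BJ)/def2-SVP, which also gave geometries and harmonic frequencies; the gas counts as ideal, 1 atm, 298.15 K; in this class one molecule passes through the saddle point. A Gibbs free energy of activation adds to the electronic barrier the changes in zero-point energy, thermal enthalpy and, times minus the temperature, entropy. -2.4 kcal/mol: that is the correction of this step, whose barrier is 67.5 kcal/mol in electronic energy and 65.1 kcal/mol in free energy. 151 steps of the class are counted: their median correction is -3.0 kcal/mol, and four of five run from -4.1 kcal/mol to -1.5 kcal/mol; this step's correction lies inside that range. Taking 3.0 kcal/mol off the electronic barrier of each of these steps gave the one in free energy to within 1.5 kcal/mol in at least four cases in five: the margin to keep. 67.5 kcal/mol less 3.0 kcal/mol leaves 64.5 kcal/mol; computed: 65.1 kcal/mol; the gap, 0.6 kcal/mol, lies inside the margin.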